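`F/[CH:7]=[CH:9]/[CH:2]=[CH2:4].Fc1cccc(C[CH:6]=[O:1])c1`

Which groups sit on the reacting atoms? Fluorine sits on C7, at one end of a four-carbon chain with two double bonds, and C4 at the other end is a bare methylene. C6 is an aldehyde carbon double-bonded to O1, and a methylene links it to a benzene ring that bears a fluorine of its own. The step as drawn is `F/[CH:7]=[CH:9]/[CH:2]=[CH2:4].Fc1cccc(C[CH:6]=[O:1])c1>>Fc1cccc(C[C@H:6]2[CH2:4][CH:2]=[CH:9][C@@H:7](F)[O:1]2)c1`. As drawn, from left to right, this step is a hetero-Diels-Alder reaction of a diene with a heterodienophile.

Two bonds form, C4-C6 and C7-O1. C6-O1 drops to a single bond, C4-C2 and C9-C7 drop to single bonds, and C2-C9 rises to a double bond. The transition state is endo, and its reacting atoms form a ring of six.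

What height should one expect? The forecaster reasoned that a strong carbon-oxygen double bond and a modest orbital match would make the carbonyl group a poor dienophile for a simple diene. The forecaster thought that lone-pair donation from the fluorine would help C4 approach C6, and it reasoned that inductive pull from the same fluorine would lower the reactivity of the diene. The aryl group was expected to add little. For the energy of the whole step, the forecaster argued that two new sigma bonds would pay less than in an all-carbon cycloaddition. It expected the oxygen lone pair and the carbon-fluorine bond in the product to help somewhat, and it expected a downhill reaction.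

What exactly is being counted? What follows is electronic energy at ωB97M-V/def2-TZVP on geometries from B3LYP-D3(BJ)/def2-SVP in the gas phase, with each barrier counted from the separated molecules, wherever nothing else is named. How high is the saddle point on that count? The calculation finds a 20.5 kcal/mol barrier above the separated molecules, in electronic energy at ωB97M-V/def2-TZVP//B3LYP-D3(BJ)/def2-SVP in the gas phase. The blind forecast of 28.0 kcal/mol for the barrier in electronic energy above the separated molecules at ωB97M-V/def2-TZVP//B3LYP-D3(BJ)/def2-SVP in the gas phase lies 7.5 kcal/mol over the calculated value.

Does the kind of energy matter? Zero-point energy makes it a 22.8 kcal/mol barrier above the separated molecules, in electronic energy with zero-point energy at ωB97M-V/def2-TZVP//B3LYP-D3(BJ)/def2-SVP in the gas phase. Enthalpy gives a 21.6 kcal/mol barrier above the separated molecules, in enthalpy at ωB97M-V/def2-TZVP//B3LYP-D3(BJ)/def2-SVP in the gas phase. The free energy of activation is the free energy of the saddle point less that of the starting molecules, the quantity that enters the rate constant. Treated harmonically, it comes to a 37.0 kcal/mol barrier above the separated molecules, in free energy (harmonic, 1 atm) at ωB97M-V/def2-TZVP//B3LYP-D3(BJ)/def2-SVP in the gas phase. A separate treatment of the low modes yields a 37.4 kcal/mol barrier above the separated molecules, in free energy (low modes after Grimme, 1 atm) at ωB97M-V/def2-TZVP//B3LYP-D3(BJ)/def2-SVP in the gas phase. The other standard state produces a 35.1 kcal/mol barrier above the separated molecules, in free energy (harmonic, 1 M) at ωB97M-V/def2-TZVP//B3LYP-D3(BJ)/def2-SVP in the gas phase. With both choices made, the figure is a 35.5 kcal/mol barrier above the separated molecules, in free energy (low modes after Grimme, 1 M) at ωB97M-V/def2-TZVP//B3LYP-D3(BJ)/def2-SVP in the gas phase.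

Must the count start from separated molecules? A second zero is available, the minimum that the two partners form. That zero yields a 23.0 kcal/mol barrier above the complex of the two partners, in electronic energy at ωB97M-V/def2-TZVP//B3LYP-D3(BJ)/def2-SVP in the gas phase. Its counterpart is a 27.8 kcal/mol barrier above the complex of the two partners, in free energy (harmonic, 1 M) at ωB97M-V/def2-TZVP//B3LYP-D3(BJ)/def2-SVP in the gas phase. The low-mode treatment returns a 26.6 kcal/mol barrier above the complex of the two partners, in free energy (low modes after Grimme, 1 M) at ωB97M-V/def2-TZVP//B3LYP-D3(BJ)/def2-SVP in the gas phase.

The method that supplied the geometries has two zeros as well. Counted from the complex of the two partners the barrier in electronic energy at B3LYP-D3(BJ)/def2-SVP in the gas phase is 5.2 kcal/mol higher than counted from the separated molecules. One caution: in a basis of this size each partner borrows the other's basis functions once the two are close, which lowers the complex and the transition state by a few kcal/mol against the separated molecules (basis-set superposition).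

Where does the step lead? The geometry method reports a -30.2 kcal/mol reaction energy between the minima at the two ends of the path, in electronic energy at B3LYP-D3(BJ)/def2-SVP in the gas phase. The single-point energies give a -33.9 kcal/mol reaction energy between the minima at the two ends of the path, in electronic energy at ωB97M-V/def2-TZVP//B3LYP-D3(BJ)/def2-SVP in the gas phase. The two sides stand at a -35.5 kcal/mol reaction energy between the separate, relaxed molecules of the two sides, in electronic energy at ωB97M-V/def2-TZVP//B3LYP-D3(BJ)/def2-SVP in the gas phase. The blind forecast of -17.0 kcal/mol for the reaction energy in electronic energy between the separate, relaxed molecules of the two sides at ωB97M-V/def2-TZVP//B3LYP-D3(BJ)/def2-SVP in the gas phase lies 18.5 kcal/mol over the calculated value.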